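`o1[cH:5][cH:2][cH:6][cH:1]1.O=C1C=CC(=O)[CH:4]=[C:9]1Br`

Two carbon-carbon bonds have to be made in this step, C5-C9 and C1-C4, and none has to be broken outright. The diene is furan, `o1[cH:5][cH:2][cH:6][cH:1]1`, whose carbons C5 and C1 flank the ring oxygen. Its partner is the bromoquinone `O=C1C=CC(=O)[CH:4]=[C:9]1Br`, in which C9 bears the bromine and C4 a hydrogen. In the furan, C5-C2 and C6-C1 each drop to a single bond, while C2-C6 rises to a double bond. In the quinone, C9-C4 drops to a single bond. The product `O=C1C=CC(=O)[C@:9]2(Br)[C@H:5]3[CH:2]=[CH:6][C@H:1](O3)[C@H:4]12` carries an oxygen bridge between C1 and C5, and the bromine stands on a ring-fusion carbon. At the saddle point the reacting atoms form a ring of six atoms, and the arrangement treated is the exo one.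

How high is the barrier of this addition, and how does its value depend on the level chosen? A convention comes before any energy: unless something else is named, an energy here is an electronic energy at B3LYP-D3(BJ)/def2-SVP in the gas phase, and a barrier is counted from the separated molecules. The geometries of the saddle point and of the minima on both sides were optimised at that level, and every other level enters as a single point on them. For the geometry's own level the result is a barrier in electronic energy above the separated molecules at B3LYP-D3(BJ)/def2-SVP in the gas phase that comes to 14.0 kcal/mol. The accompanying quantity is a reaction energy in electronic energy between the separate, relaxed molecules of the two sides at B3LYP-D3(BJ)/def2-SVP in the gas phase that comes to -6.0 kcal/mol.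

What do the remaining levels give for the same saddle point? The Minnesota level yields a barrier in electronic energy above the separated molecules at M06-2X/6-31G(d)//B3LYP-D3(BJ)/def2-SVP in the gas phase that comes to 13.7 kcal/mol, and going from B3LYP-D3(BJ)/def2-SVP to M06-2X/6-31G(d)//B3LYP-D3(BJ)/def2-SVP, in electronic energy in the gas phase, moves the barrier, counted from the separated molecules, by 0.3 kcal/mol, which counts as about the same. Next stands a barrier in electronic energy above the separated molecules at PBE0-D3(BJ)/def2-SVP//B3LYP-D3(BJ)/def2-SVP in the gas phase that comes to 9.6 kcal/mol; here going from B3LYP-D3(BJ)/def2-SVP to PBE0-D3(BJ)/def2-SVP//B3LYP-D3(BJ)/def2-SVP, in electronic energy in the gas phase, lowers the barrier, counted from the separated molecules, by 4.5 kcal/mol. The range-separated level was applied with two basis sets in turn. With the split-valence set the calculation finds a barrier in electronic energy above the separated molecules at ωB97X-D/def2-SVP//B3LYP-D3(BJ)/def2-SVP in the gas phase that comes to 15.7 kcal/mol, and going from B3LYP-D3(BJ)/def2-SVP to ωB97X-D/def2-SVP//B3LYP-D3(BJ)/def2-SVP, in electronic energy in the gas phase, raises the barrier, counted from the separated molecules, by 1.7 kcal/mol. With the triple-zeta set one obtains a barrier in electronic energy above the separated molecules at ωB97X-D/def2-TZVP//B3LYP-D3(BJ)/def2-SVP in the gas phase that comes to 19.9 kcal/mol, and going from B3LYP-D3(BJ)/def2-SVP to ωB97X-D/def2-TZVP//B3LYP-D3(BJ)/def2-SVP, in electronic energy in the gas phase, raises the barrier, counted from the separated molecules, by 5.9 kcal/mol.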